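At the reactant end of the path, before any bond has started to change, all the atoms sit in one molecule, `COC(=O)C1=C(c2ccccn2)N(C)C(=O)C1=O`. The step as drawn is `COC(=O)[C:2]1=[C:9](c2ccccn2)[N:4](C)[C:8](=[O:6])[C:1]1=[O:3]>>COC(=O)[C:2](/[C:9](c1ccccn1)=[N:4]/C)=[C:1]=[O:3].[C-:8]#[O+:6]`. As drawn, from left to right, this step is a loss of carbon monoxide from a pyrrole-2,3-dione to an imidoylketene.

Start by walking round the ring of the reactant. It has five members: C1, C2, C9, N4 and C8. C1 is a carbonyl carbon carrying O3, and C8 is a carbonyl carbon carrying O6. These two carbonyl carbons sit side by side, joined by a single bond. C8 is bonded to the ring nitrogen N4 as well, and N4 carries a methyl group. The next ring atom, C9, is bonded to N4 and carries a pyridine ring, attached through the carbon beside the pyridine nitrogen. C9 has a double bond to C2. C2 carries the methyl ester group and is single-bonded to C1, and that completes the ring.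

Now read across the arrow. Two bonds break, and both of them are at C8. N4-C8 breaks. C8-C1 breaks. No bond forms between atoms that were apart in the reactant. C8 leaves with O6 as carbon monoxide, `[C-:8]#[O+:6]`, drawn with a formal negative charge on C8 and a formal positive charge on O6. C8-O6 rises to a triple bond as drawn.

Everything else stays in one open-chain molecule, `C/[N:4]=[C:9](/[C:2](=[C:1]=[O:3])C(=O)OC)c1ccccn1`. N4-C9 rises to a double bond, so N4 is now an imine nitrogen, still with its methyl group. C2-C9 drops to a single bond. C1-C2 rises to a double bond, so C2, C1 and O3 make up the ketene unit. O3 is drawn with a double bond to C1 at both ends of the step.

The groups around the reacting atoms stay where they were drawn. The pyridine ring stays on C9, now the imine carbon. The methyl ester group stays on C2, now the terminal carbon of the ketene unit. The methyl group stays on N4.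

Energies are electronic, at B3LYP-D3(BJ)/def2-SVP in the gas phase, counted from the minimum at the reactant end of the path; how far a bond has come means the share made of its change in Wiberg bond order between the path's two ends. 46.7 kcal/mol is the barrier, +37.8 kcal/mol the reaction energy. The saddle point in numbers: N4-C8 2.11 Å (bond order 0.30) and C8-C1 2.30 Å (bond order 0.23). On the mean the two breaking bonds have come 74% of their way at the saddle point; the 49 steps of its class computed alike show a median of 75%, eight of ten between 71% and 78%: this step lies inside that span. These steps split at their median reaction energy, +39.7 kcal/mol: the less uphill half has its saddle points at a median of 73%, the other half at 75%: in this class the bonds have come less far at the saddle points of the less uphill steps; this step is of the less uphill half. The 87 classes computed alike, cut in three by their median reaction energies: in the most downhill third (-107.9 kcal/mol to -31.5 kcal/mol) the classes' saddle points lie at a median of 27%, in the middle third at 39%, in the third at the uphill end (-9.5 kcal/mol to +39.7 kcal/mol) at 51%; this step's class, at +39.7 kcal/mol, is of the last third; for related steps textbooks know this direction, the more downhill the earlier the saddle point, as the Hammond postulate. On a next step of this step's class allow for 4 points to either side of the class's median: eight of ten or more of its steps lie within that; less far the less uphill that next step is. This step's reaction energy is better taken from ωB97M-V/def2-TZVP, which on the same geometries gives +27.8 kcal/mol. At ωB97M-V/def2-TZVP the median reaction energy for this step's class would be about +31 kcal/mol in place of +39.7 kcal/mol.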